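How far along its path does the saddle point of this step lie, and does this step go with its class?

Let us begin at the reactant end of the path, before any bond has started to change. The step as drawn is `N#Cc1cccc([C@@H:4]([CH3:3])[O:5][CH:1]=[O:9])c1>>N#Cc1cccc([CH:4]=[CH2:3])c1.[O:5]=[CH:1][OH:9]`. As drawn, from left to right, this step is an ester pyrolysis (syn elimination of an acid from a carboxylic or carbonic ester).

Take the reactant `[CH3:3][C@@H:4]([O:5][CH:1]=[O:9])c1cccc(C#N)c1` atom by atom. It is a benzene ring with two substituents standing meta to each other: a cyano group and the carbon C4. C4 is a stereocentre as drawn, and it bears four different partners: the ring, one hydrogen, the methyl carbon C3 and the oxygen O5. C3 carries three hydrogens, and H3 is one of them; no other group sits on C3. O5 joins C4 to the formyl carbon C1. C1 bears one hydrogen and the doubly bonded oxygen O9, and this ester is a formate.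

Now look at the other end of the path. The product `[CH2:3]=[CH:4]c1cccc(C#N)c1` is a styrene: the ring carries its cyano group as before, C4 holds the ring and its hydrogen, and C3 is a methylene end. In this product C4 is no stereocentre. The second product, `[O:5]=[CH:1][OH:9]`, is formic acid, and it contains C1 with its hydrogen, O5, O9 and H3.

Between these two ends, one bond forms and two break. H3-O9 forms, and this new bond puts the hydrogen on the carbonyl oxygen of the ester. H3-C3 breaks. C4-O5 breaks, and this parts the formate group from the carbon that bears the ring. Three further bonds change their order. C3-C4 rises to a double bond. O5-C1 rises to a double bond. C1-O9 drops to a single bond. The two oxygens trade roles: O5, the link to C4 in the ester, ends as the carbonyl oxygen of formic acid, and O9, the carbonyl oxygen of the ester, ends as the hydroxyl oxygen carrying H3. At the saddle point the reacting atoms form a ring of six atoms: H3, O9, C1, O5, C4 and C3.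

At B3LYP-D3(BJ)/def2-SVP in the gas phase: electronic energies, counted from the minimum at the reactant end of the path; a bond's progress is the share made of its change in Wiberg bond order between the path's two ends. 42.1 kcal/mol up to the saddle point, +9.1 kcal/mol from end to end of the path. At the saddle point H3-O9 measures 1.38 Å (bond order 0.31), H3-C3 measures 1.27 Å (bond order 0.53) and C4-O5 measures 2.14 Å (bond order 0.27). On the mean the three forming and breaking bonds have come 51% of their way at the saddle point; the 68 steps of its class computed alike show a median of 53%, eight of ten between 50% and 55%: this step lies at the lower edge of that span, within a point of its end. These steps split at their median reaction energy, +9.2 kcal/mol: the less uphill half has its saddle points at a median of 52%, the other half at 54%: 2 points apart, the less uphill half the less far along, but step by step the tie is weak (a correlation of +0.36 between reaction energy and progress; under +0.50): in this class the two halves do not part clearly; this step is of the less uphill half. Three classes, computed alike and ordered by their median reaction energies, each with that median and, behind it, the median of how far the bonds have come at its saddle points: a ring closure of an N-acyl nitrile imine to a 1,3,4-oxadiazole, 44 steps: -31.9 kcal/mol, 16%; a transfer of two hydrogens from formic acid to an imine, drawn as one step, 75 steps: -19.4 kcal/mol, 50%; this step's class, 68 steps: +9.2 kcal/mol, 53%. A next step of this step's class has 3 points to allow for around the class's median: eight of ten or more of its steps keep within that. At the more reliable ωB97M-V/def2-TZVP the median reaction energy for the ring closure of an N-acyl nitrile imine to a 1,3,4-oxadiazole would be about -41 kcal/mol in place of -31.9 kcal/mol.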